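The furan `CO[c:3]1[cH:1][cH:4]o[cH:8]1` meets two alkenes, `[CH2:6]=[CH:5]C=O` and `[CH2:6]=[CH:5]C(=O)NC`. What can be read off the drawings? C4 and C8 are the two ring carbons beside the furan oxygen. The methoxy group stands on C3, next to C8. On the alkene, C6 is the methylene end and C5 carries the group that varies, formyl in one member and methylcarbamoyl in the other. C5 is itself a reacting atom: C4-C5 forms, and C8-C6 forms. C5-C6 drops to a single bond, and C1-C3 rises to a double bond.

What would one want to know from the structures alone? The forecaster judged the formyl group to be a strong, compact acceptor. It reasoned that the nitrogen lone pair of the methylcarbamoyl group would donate into its own carbonyl and blunt the pull on the alkene. It thought the larger group should add a cost of its own. The forecaster concluded that the formyl member would have the lower barrier. It reasoned that a sluggish furan cycloaddition would make acceptor strength weigh heavily, and it guessed a figure for the gap.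

Energies are given in electronic energy at ωB97M-V/def2-TZVP//B3LYP-D3(BJ)/def2-SVP in the gas phase, unless something else is named, and a barrier is counted from the separated molecules. Take the direction of the effect: the blind forecast that the formyl member would have the lower barrier holds: the barrier in electronic energy above the separated molecules at ωB97M-V/def2-TZVP//B3LYP-D3(BJ)/def2-SVP in the gas phase for the methylcarbamoyl member, 17.3 kcal/mol, is higher than that for the formyl member, 15.5 kcal/mol. The size of the effect comes next: the barrier in electronic energy above the separated molecules at ωB97M-V/def2-TZVP//B3LYP-D3(BJ)/def2-SVP in the gas phase of the methylcarbamoyl member lies 1.8 kcal/mol above that of the formyl member. The blind forecast of 4.0 kcal/mol for the gap by which the formyl member would lie below the other, both barriers taken in electronic energy above the separated molecules at ωB97M-V/def2-TZVP//B3LYP-D3(BJ)/def2-SVP in the gas phase, came out 2.2 kcal/mol too large.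

Two energies say nothing yet about the reacting atoms themselves. What shape has each transition state? For the formyl member and for the methylcarbamoyl member alike, the sheetless answer is short: exo, s-cis, with the reacting atoms in a ring of six atoms. How does C4-C5, the new bond at the carbon that carries the group, stand against C8-C6? Charges are IAO charges and bond orders are Wiberg bond orders in the IAO basis, at B3LYP-D3(BJ)/def2-SVP. At the transition state of the formyl member, C8-C6 is further along than C4-C5, and C8-C6 is further along than C4-C5 at the transition state of the methylcarbamoyl member. What about overall progress and the charges on the four reacting carbons? The two members are about the same in the mean share of their change in bond order that the two forming bonds have made, the charge on C4, the charge on C8, the charge on C5 and the charge on C6, all at the transition state.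

How evenly do the two new bonds come on? The synchronicity at the transition state of the methylcarbamoyl member, 0.78, is larger than that at the transition state of the formyl member, 0.59. Where does the step end? The reaction energy in electronic energy between the separate, relaxed molecules of the two sides at ωB97M-V/def2-TZVP//B3LYP-D3(BJ)/def2-SVP in the gas phase for the methylcarbamoyl member, -22.5 kcal/mol, is lower than that for the formyl member, -18.7 kcal/mol. And at the level used for the geometries? The barrier in electronic energy above the separated molecules at B3LYP-D3(BJ)/def2-SVP in the gas phase for the formyl member, 10.6 kcal/mol, is lower than that for the methylcarbamoyl member, 13.6 kcal/mol.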